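`CC(C)[C:9]1=[C:4](Cl)[C:10](=[O:5])[C:6](=[O:1])[O:8]1>>CC(C)[C:9]([C:4](Cl)=[C:10]=[O:5])=[O:8].[C-:6]#[O+:1]`

`Fc1cccc([C:9]2=[C:4](Cl)[C:10](=[O:5])[C:6](=[O:1])[O:8]2)c1>>[O+:1]#[C-:6].Fc1cccc([C:9](=[O:8])[C:4](Cl)=[C:10]=[O:5])c1`

One class holds both reactions shown: taken from left to right as drawn, either one is a loss of carbon monoxide from a furan-2,3-dione to an alpha-oxoketene.

Same in both the isopropyl member and the 3-fluorophenyl member: a five-membered ring of C9, C4, C10, C6 and O8, with chlorine on C4, O5 on C10 and O1 on C6. The left-hand side is one molecule. The right-hand side is two molecules: carbon monoxide, made of C6 and O1, and an open-chain alpha-oxoketene holding all the other atoms.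

Bonds gone: O8-C6 is lost and C6-C10 is lost. With both gone the ring is open, and O1 is the one neighbour C6 has left. No new pair of atoms is joined on the right-hand side; what it has new are double and triple bonds between atoms already bonded. O8-C9 rises to a double bond, the ketone carbonyl. C10-C4 rises to a double bond, which gives the ketene unit of C4, C10 and O5. C4-C9 drops to a single bond. C6-O1 is drawn double on the left-hand side and triple on the right-hand side.

The one changed group is the one on C9: isopropyl in the isopropyl member, 3-fluorophenyl in the 3-fluorophenyl member. On the left-hand side it is bonded to the ring carbon C9; on the right-hand side it is bonded to the same atom, now the ketone carbon. So it sits directly on an atom whose bonds change, O8-C9 and C4-C9 both ending there. The broken bonds end one atom away: O8 is next to C9, with C6 beyond it. In the 3-fluorophenyl member the fluorine stands out on the phenyl ring, meta to the carbon attached to C9.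

Two reaction energies within 1.0 kcal/mol of each other are too close to call; otherwise the more negative one is named as the lower; the four reaction energies are electronic energies, computed for the gas phase; at neither level is a structure relaxed again: reactants and products stand as optimised at B3LYP-D3(BJ)/def2-SVP; a reaction energy is, for both members, the difference between the separate, relaxed molecules of the two sides, left-hand side subtracted from right-hand side.

At B3LYP-D3(BJ)/def2-SVP the isopropyl member shows a reaction energy of 25.3 kcal/mol, the 3-fluorophenyl member one of 28.8 kcal/mol; the isopropyl member's reaction energy is the lower of the two, by 3.5 kcal/mol.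

For the reaction energy at B3LYP-D3(BJ)/def2-TZVP the calculation returns 19.7 kcal/mol for the isopropyl member and 22.3 kcal/mol for the 3-fluorophenyl member, so that the isopropyl member lies 2.6 kcal/mol lower.

On paper, the 3-fluorophenyl member's reaction forwards and the isopropyl member's backwards add up to an exchange, whose energy is the 3-fluorophenyl member's reaction energy less the isopropyl member's.

Putting B3LYP-D3(BJ)/def2-TZVP in place of B3LYP-D3(BJ)/def2-SVP shifts the isopropyl member's reaction energy by -5.6 kcal/mol and the 3-fluorophenyl member's by -6.5 kcal/mol; that takes the difference from +3.5 kcal/mol to +2.6 kcal/mol: a change of 0.9 kcal/mol.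

From 238 reactions of this class 345 pairs were formed and counted: by size, reaction energies shift by 6.5 kcal/mol in the median and differences change by 0.3 kcal/mol; eight in ten differences change by no more than 0.7 kcal/mol; a lower member can be named at B3LYP-D3(BJ)/def2-SVP in 200 pairs: at B3LYP-D3(BJ)/def2-TZVP the same member is lower in 190, the other in none, and the call is too close in 10; this pair was itself counted.

In the case of one more pair from this class, no correction is applied: the difference at B3LYP-D3(BJ)/def2-SVP is taken over at B3LYP-D3(BJ)/def2-TZVP, and eight times out of ten that misses by 0.7 kcal/mol or less; the lower member stays the lower in 190 of 200 pairs that can be ranked; one reaction energy alone shifts by 6.5 kcal/mol in the median, at least double the 0.3 kcal/mol of a difference; the 0.7 kcal/mol reflects how the differences scatter, not how accurate either level is.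

Carried over unchanged, this pair's difference would be off by 0.9 kcal/mol, outside the 0.7 kcal/mol allowed; the ranking is the same both times: the isopropyl member lies lower at B3LYP-D3(BJ)/def2-SVP and at B3LYP-D3(BJ)/def2-TZVP.

How often such an estimate holds was counted on some computed cases of the class; for further cases it may hold less often.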